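`[Pd+:3](<-[P:4](C(C)C)(C(C)C)C(C)C)(<-[OH:2][B-:6]1([c:5]2ccc(F)cc2)OCCO1)[c:1]1ccc(cc1)-n1c(cc(c1C)CNCC1CCCCC1)C`

The aryl on C1 with its pyrrole ring stays on palladium. The phosphine stays too, and the diol ring stays on boron. I look at the whole step now.

`[Pd+:3](<-[P:4](C(C)C)(C(C)C)C(C)C)(<-[OH:2][B-:6]1([c:5]2ccc(F)cc2)OCCO1)[c:1]1ccc(cc1)-n1c(cc(c1C)CNCC1CCCCC1)C>>[Pd:3](<-[P:4](C(C)C)(C(C)C)C(C)C)([c:1]1ccc(-n2c(c(cc2C)CNCC2CCCCC2)C)cc1)(<-[OH:2][B:6]1OCCO1)[c:5]1ccc(cc1)F`

What happens here is the transmetalation of an aryl boronate to palladium. I set a blind forecast against a single calculation. A neural network potential named OrbMol v2 provided geometries and energies. Which groups sit around the metal? Pd3 carries C1, P4 and O2. P4 belongs to triisopropylphosphine. O2 is a hydroxyl that links Pd3 to B6. B6 also carries the fluoroaryl and its two ring oxygens, and it bears the negative charge. At the start C5 is bound to B6 and already reaches the fourth site on Pd3. Where does the fluoroaryl go? Pd3-C5 forms and C5-B6 breaks.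

The forecaster saw a cationic palladium centre with C5 already leaning into the open site across from P4, and judged the start pre-organised. The step looked like a shift of the C5-B6 sigma bond onto Pd3 through a compact ring of Pd3, O2, B6 and C5. The borate boron seemed a good aryl donor, and the charge gap between cationic metal and anionic borate seemed to push electrons towards Pd3. The ring oxygens, the forecaster reasoned, would support the emerging neutral boron by donation. Against that stood the para fluorine, which weakens C5 as a nucleophile, and the strain of the small ring, and the barrier was judged moderate rather than negligible. The phosphine across from C5 was thought to hold the forming bond somewhat long, and the saddle was pictured as fairly central, with C5 bridging and its bond to boron weakened but unbroken. The forecaster also took the step as downhill, which kept the saddle from being very late.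

I turn to the calculation. Only this step of the coupling was computed, starting from the bound boronate. I place the atoms first. Around Pd3, C5 faces P4 and O2 faces C1 in the transition state. How far does the forming bond travel? Pd3-C5 is 2.35 Å in the first minimum, 2.15 Å at the saddle point and 2.05 Å in the second minimum. The guess for the forming bond at the transition state, 2.20 Å, was 0.05 Å too long. I follow the breaking bond next. C5-B6 is 1.64 Å in the first minimum and 2.01 Å in the transition state. On the breaking bond at the saddle point the forecaster gave 1.90 Å, which is 0.11 Å too short. I check the atoms around them. Pd3-O2 passes from 2.14 Å in the first minimum to 2.17 Å at the saddle point. Pd3-P4 is 2.26 Å in the first minimum, 2.31 Å at the saddle and 2.39 Å in the second minimum. The angle C5-Pd3-O2 is 69° in the first minimum, 80° in the transition state and 91° in the second minimum. The sum of the three oxygen-boron-oxygen angles at B6 is 325° in the first minimum, 342° at the saddle point and 360° in the second minimum. At the end, B6 holds only its three oxygens.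

The potential stands in for ωB97M-V/def2-TZVPD. I read the energies last. Counting starts at the starting form, in gas-phase electronic energy. The path crosses a 12.2 kcal/mol barrier. The path was followed from one starting conformer. For the barrier the guess stood at 10.5 kcal/mol, 1.7 kcal/mol too low. End minus start is -0.3 kcal/mol, too little to call one the lower.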